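Start with what the drawings allow, and claim nothing beyond them. Two sulfoxides are compared, `C[S@:2](=[O:3])[CH2:1][CH2:8]C(F)(F)F` and `CC(=O)O[CH2:8][CH2:1][S@:2](C)=[O:3]`. In each, S2 carries a methyl group and O3, and its third group is the one that varies. That third group begins with C1, a methylene joined to S2, and goes on to C8, which bears H8. In the 3,3,3-trifluoropropyl member C8 also bears a trifluoromethyl group. In the 2-acetoxyethyl member C8 bears the oxygen of an acetoxy group in that place. The change therefore sits on C8, an atom that loses a bond, next to C1 and two bonds from S2. The drawings also fix what must happen: H8-O3 forms, H8-C8 breaks, C1-S2 breaks, S2-O3 drops to a single bond and C8-C1 rises to a double bond. The step leaves `CSO` beside the alkene `C=CC(F)(F)F` or `C=COC(C)=O`.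

What can be said of the barrier before any number is known? Only what a forecaster expected. The forecaster reasoned that the proton should move ahead of the carbon-sulfur cleavage and that C8 would carry a share of negative charge at the transition state. From the structures one would expect the trifluoromethyl group to hold that charge through its inductive pull. The forecaster argued that the ester oxygen would also pull inductively but that its lone pairs would press against the charge. It concluded that the 3,3,3-trifluoropropyl member should have the lower barrier. The forecaster judged that the gap would reflect only the cleaner hold on the charge by the trifluoromethyl group, since both groups should withdraw electrons.

For all that follows, energies are given in electronic energy at ωB97M-V/def2-TZVP//B3LYP-D3(BJ)/def2-SVP in the gas phase, unless something else is named, and a barrier is counted from the reactant at its lowest located minimum. The blind forecast that the 3,3,3-trifluoropropyl member would have the lower barrier holds: the barrier in electronic energy above the reactant at its lowest located minimum at ωB97M-V/def2-TZVP//B3LYP-D3(BJ)/def2-SVP in the gas phase for the 2-acetoxyethyl member, 39.0 kcal/mol, is higher than that for the 3,3,3-trifluoropropyl member, 33.9 kcal/mol. On the size of the gap, the blind forecast of 2.0 kcal/mol for the gap by which the 3,3,3-trifluoropropyl member would lie below the other, both barriers taken in electronic energy above the reactant at its lowest located minimum at ωB97M-V/def2-TZVP//B3LYP-D3(BJ)/def2-SVP in the gas phase, came out 3.1 kcal/mol too small. In the calculation, the barrier in electronic energy above the reactant at its lowest located minimum at ωB97M-V/def2-TZVP//B3LYP-D3(BJ)/def2-SVP in the gas phase of the 2-acetoxyethyl member lies 5.1 kcal/mol above that of the 3,3,3-trifluoropropyl member.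

Two barriers alone say nothing about the bonds, so each transition state has to be examined. The charges are IAO charges and the bond orders are of Wiberg's kind, in the IAO basis, at B3LYP-D3(BJ)/def2-SVP.

What has happened at C8, where the group was changed? The two members are about the same in the share of its change in bond order that H8-C8 has made, the charge on H8 and the charge on O3, all at the transition state. How far has H8 arrived at O3, then? The share of its change in bond order that H8-O3 has made at the transition state of the 2-acetoxyethyl member, 50%, is smaller than that at the transition state of the 3,3,3-trifluoropropyl member, 56%. And what of the bond at the other end of the ring of atoms, the one to S2? The share of its change in bond order that C1-S2 has made at the transition state of the 2-acetoxyethyl member, 50%, is larger than that at the transition state of the 3,3,3-trifluoropropyl member, 44%.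

Within each member, how evenly do the bonds change? At the transition state of the 3,3,3-trifluoropropyl member, H8-C8 and H8-O3 are about equally far along, and H8-O3, H8-C8 and C1-S2 are about equally far along at the transition state of the 2-acetoxyethyl member. Where on the path do the two saddle points stand? The transition state is central in both members.

Does the sulfur atom, which gives up C1, differ between the two? The charge on S2 at the transition state of the 2-acetoxyethyl member, 0.65 e, is more negative than that at the transition state of the 3,3,3-trifluoropropyl member, 0.69 e. Where does the step end? Computed for the finished step, the reaction energy in electronic energy between the separate, relaxed molecules of the two sides at ωB97M-V/def2-TZVP//B3LYP-D3(BJ)/def2-SVP in the gas phase for the 3,3,3-trifluoropropyl member, 21.5 kcal/mol, is higher than that for the 2-acetoxyethyl member, 17.8 kcal/mol.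

One atom remains, the carbon that holds the changed group. What charge does C8 carry in each member? The charge on C8 at the transition state of the 3,3,3-trifluoropropyl member, -0.35 e, is more negative than that at the transition state of the 2-acetoxyethyl member, -0.09 e.

Does the barrier go along with the charge on C8 at the transition state?

In this pair the lower barrier in electronic energy above the reactant at its lowest located minimum at ωB97M-V/def2-TZVP//B3LYP-D3(BJ)/def2-SVP in the gas phase goes with the more negative charge on C8 at the transition state.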